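The forecaster thought at once of an acyl group walking from carbon to nitrogen. What has to be known before anything else is what the drawing itself fixes. The reactant is `[H]/[N:3]=[CH:7]\[C:2](C)(C)[C:1](C)=O` and the product is `C[C:1](=O)[NH:3][CH:7]=[C:2](C)C`. C1 is the carbonyl carbon of the acetyl group. C2 is the quaternary carbon that bears two methyl groups. C7 is the imine carbon, and N3 is the imine nitrogen with its one hydrogen. N3-C1 forms. C1-C2 breaks. C2-C7 rises to a double bond, and N3-C7 drops to a single bond. At the transition state the reacting atoms C1, C2, C7 and N3 make a ring of four atoms.

How would somebody with only these drawings reach a barrier? The forecaster reasoned that an acyl group should migrate more easily than an alkyl group or a hydrogen over the same distance. It reasoned that the empty antibonding orbital of the carbonyl group could take up the lone pair of the nitrogen while the old bond to C2 still lingered. The forecaster pictured an addition of the nitrogen to the carbonyl carbon and the expulsion of the carbon leaving group, pressed into a single event. It thought that the developing double bond between C2 and C7 would steady the departing fragment. Even so, the forecaster judged that a four-centre shift with a carbon-carbon bond to be broken would not be cheap, and it expected its barrier to show this cost.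

And the distances? The forecaster argued that the carbonyl carbon should be electrophilic enough for bond making to run somewhat ahead of bond breaking. The new bond to nitrogen was therefore expected to be the tighter of the two contacts at the saddle point. As for the place of the saddle point on the path, the forecaster expected a strongly exothermic step. It reasoned that the tight four-centre geometry should offset this, so that the transition state would be central and not early.

Now the geometry, one bond at a time. What does the bond to be lost start from? The optimised reactant has C1-C2 at 1.55 Å at the reactant end of the path. At the saddle point the calculation finds C1-C2 at 2.26 Å at the transition state. On this distance, the forecast of 2.10 Å for C1-C2 is 0.16 Å shorter than the calculated value. What of the new contact? The same structure shows N3-C1 at 2.08 Å, on the way to N3-C1 at 1.38 Å at the product end of the path. The blind forecast of 1.90 Å for N3-C1 at the transition state is 0.18 Å shorter than the calculated value.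

A length alone does not tell how much of a bond is there. For that a convention is needed: the charges are IAO charges and the bond orders are of Wiberg's kind, in the IAO basis, at B3LYP-D3(BJ)/def2-SVP. The saddle point carries an N3-C1 bond order of 0.31 at the transition state and a C1-C2 bond order of 0.25. Measured against each bond's whole change, N3-C1 stands at 25% of its change in bond order, while C1-C2 stands at 76% of its change in bond order. By this measure bond breaking leads, so the forecast that bond making would run somewhat ahead does not hold. For the pair, the two forming and breaking bonds have made 51% of their change in bond order on average. Where that puts the saddle point on the path: the blind forecast that the transition state would be central holds: the saddle point is central.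

One question remains, how high the saddle point lies. Before any energy, its terms: what follows is electronic energy at M06-2X/def2-TZVP on geometries from B3LYP-D3(BJ)/def2-SVP in the gas phase wherever nothing else is named, with each barrier counted from the minimum at the reactant end of the path. The climb comes out as a 61.9 kcal/mol barrier in electronic energy above the minimum at the reactant end of the path at M06-2X/def2-TZVP//B3LYP-D3(BJ)/def2-SVP in the gas phase. Against this number, the blind forecast of 33.0 kcal/mol for the barrier in electronic energy above the minimum at the reactant end of the path at M06-2X/def2-TZVP//B3LYP-D3(BJ)/def2-SVP in the gas phase lies 28.9 kcal/mol under the calculated value.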